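`CN(C)C(=O)C[S:9][O:7][CH2:3][C:1]#[CH:4]`

Ring to watch: five atoms, S9, O7, C3, C1 and C4, in `CN(C)C(=O)C[S:9][O:7][CH2:3][C:1]#[CH:4]>>CN(C)C(=O)C[S@@:9]([CH:4]=[C:1]=[CH2:3])=[O:7]`. Reading the left side: the reactant is an open-chain molecule with a sulfur-oxygen single bond at its centre. S9 has two neighbours, O7 and a methylene carbon that stands outside the ring of reacting atoms. That methylene is joined to the carbonyl carbon of a dimethylamide group, which puts the amide carbonyl one carbon away from S9. O7 carries C3, a methylene carbon with two hydrogens. C3 is joined to C1, and C1 is triple-bonded to C4, the alkyne end, which bears one hydrogen. Across the arrow, C4-S9 forms and C3-O7 breaks. New in the product: O7 is bound to S9 alone, through a double bond; S9 bears C4 and is drawn with a defined configuration; and C4, C1 and C3 make a chain of two adjacent double bonds, ending in a methylene at C3.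

For this reaction's class there is a card (a summary in numbers, counted over reactions of one class), made from 38 reactions that we computed ourselves; as drawn, each is a [2,3]-sigmatropic rearrangement of a propargylic sulfenate to an allenyl sulfoxide; they all start from a prop-2-ynyl sulfenate whose sulfur stands on a CH2 group. Measured from the minimum at the reactant end of the path, every barrier here is an electronic energy at ωB97M-V/def2-TZVP//B3LYP-D3(BJ)/def2-SVP in the gas phase. 23.1 kcal/mol is the card's median barrier, and 22.3 kcal/mol to 24.0 kcal/mol holds eight of ten of its barriers. The card's test on itself: each member is left out in turn and given the median of the others; the mean absolute error is 0.5 kcal/mol, and 100% of the estimates lie within two kcal/mol. The estimate for this reaction is 23.2 kcal/mol: the median of the members beside it. This reaction's calculated barrier is 22.8 kcal/mol. Against the card's middle eight tenths this barrier lies inside the span. At 0.4 kcal/mol too high, the estimate's miss is about as large as the card's mean error of 0.5 kcal/mol. At the saddle point, eight of ten of the card's reactions show C4-S9 at 2.27 Å to 2.37 Å; estimate 2.31 Å, calculation 2.38 Å; eight of ten of the card's reactions show C3-O7 at 1.83 Å to 1.94 Å; estimate 1.87 Å, calculation 1.95 Å.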